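`COC(OC)[C@H](C)[c:5]1[n:2][s:4][c:7](=O)[o:1]1>>COC(OC)[C@H](C)[C:5]#[N+:2][S-:4].O=[C:7]=[O:1]`

`C[C@H](C(F)F)[c:5]1[n:2][s:4][c:7](=O)[o:1]1>>C[C@H](C(F)F)[C:5]#[N+:2][S-:4].O=[C:7]=[O:1]`

One class holds both reactions shown: taken from left to right as drawn, either one is a loss of carbon dioxide from a 1,3,4-oxathiazol-2-one to a nitrile sulfide.

Single change between the two: the dimethoxymethyl member has a dimethoxymethyl group where the difluoromethyl member has a difluoromethyl group. Left-hand side, both: one five-membered ring with a side chain. In that ring, C5 is bonded to O1 and N2, S4 stands between N2 and C7, and C7 carries a carbonyl oxygen and closes back to O1. Right-hand side, both: two molecules, carbon dioxide and an open-chain nitrile sulfide. Carbon dioxide holds C7, O1 and the carbonyl oxygen; the nitrile sulfide holds C5, N2 and S4 in a row, with the positive formal charge on N2 and the negative one on S4. Two bonds are gone, C5-O1 and S4-C7. The right-hand side has no bond between a new pair of atoms. It does have C5-N2 drawn as a triple bond, and C7-O1 drawn as a double bond where the left-hand side has it single. The changed group is attached to the side-chain carbon that also bears the methyl group. That carbon is bonded to C5 on both sides, so the changed group stands one carbon away from C5 throughout.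

Right-hand side less left-hand side, taken between the separate, relaxed molecules of the two sides: that is either member's reaction energy; lower means more negative or less positive, and a lower member is named only where the two differ by more than 1.0 kcal/mol; neither kind of energy has structures of its own: structures and harmonic frequencies are those of B3LYP-D3(BJ)/def2-SVP; the level B3LYP-D3(BJ)/def2-SVP and the gas phase are common to the four reaction energies; free energy is meant at 298.15 K, with each molecule as an ideal gas at 1 atm; one molecule ends as two in both reactions: translation and rotation are gained at the cost of vibration, a gain of entropy that the free energy counts and the electronic energy does not.

Taken in electronic energy, the reaction energy is 15.2 kcal/mol in the dimethoxymethyl member's case and 16.5 kcal/mol in the difluoromethyl member's, so that the dimethoxymethyl member lies 1.3 kcal/mol lower.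

For the reaction energy in free energy the calculation returns 1.2 kcal/mol for the dimethoxymethyl member and 2.5 kcal/mol for the difluoromethyl member; the dimethoxymethyl member's reaction energy is the lower of the two, by 1.3 kcal/mol.

The difference, the difluoromethyl member's reaction energy less the dimethoxymethyl member's, is itself a reaction energy: that of a formal exchange, the difluoromethyl member's reaction run forwards and the dimethoxymethyl member's run backwards.

The shifts from electronic energy to free energy are -14.0 kcal/mol (the dimethoxymethyl member) and -14.0 kcal/mol (the difluoromethyl member): the difference stays at +1.3 kcal/mol, the same to the tenth.

For 189 pairs from 157 reactions of the class, by size, reaction energies shift by 14.0 kcal/mol in the median and differences change by 0.2 kcal/mol; eight in ten differences change by no more than 0.5 kcal/mol; for the 50 pairs that can be ranked in electronic energy, the ranking in free energy is the same in 43, reversed in none and too close to call in 7; this pair was itself counted.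

For one more pair from the class, carry the difference in electronic energy over unchanged; eight times out of ten the difference in free energy lies within 0.5 kcal/mol of that; in 43 of the 50 ranked pairs the lower member stays the same; the 0.2 kcal/mol of a difference compares with 14.0 kcal/mol for a reaction energy on its own: at least double; the accuracy of the harmonic treatment is not what these counts test.

The rule holds exactly here: the difference is the same to the tenth at both settings; the ranking is the same both times: the dimethoxymethyl member lies lower in electronic energy and in free energy.

How often such an estimate holds was counted on some computed cases of the class; for further cases it may hold less often.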